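A: Take the bonds in `COC(=O)[C@:2]12C[C@@](C)([N+](=O)[O-])[C@H:6]([CH:4]=[CH:1]1)[O:7][C:3]2=O>>COC(=O)[C:2]1=[CH:1][CH:4]=[CH:6][C@](C)([N+](=O)[O-])C1.O=[C:3]=[O:7]`: C2-C3 breaks and C6-O7 breaks.

B: And what takes their place?

A: Nothing new joins two atoms that were apart. C2-C1 rises to a double bond, C4-C6 rises to a double bond, and C1-C4 drops to a single bond. O7-C3 rises to a double bond, and the bridge of C3 and O7 departs as `O=C=O`. The remaining ring is `COC(=O)C1=CC=C[C@](C)([N+](=O)[O-])C1`.

A: The step drawn here, read from left to right, is a retro-Diels-Alder loss of carbon dioxide from the bicyclic adduct of a 2-pyrone and an alkene.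

B: How high is the saddle point, and which number deserves the name barrier? From where is it counted, and what happens to it as the kind of energy changes?

A: Energies are given in electronic energy at ωB97M-V/def2-TZVP//B3LYP-D3(BJ)/def2-SVP in the gas phase, unless something else is named, and a barrier is counted from the reactant at its lowest located minimum. On that footing the step carries a barrier of 36.3 kcal/mol in electronic energy above the reactant at its lowest located minimum at ωB97M-V/def2-TZVP//B3LYP-D3(BJ)/def2-SVP in the gas phase.

B: Now the vibrations, zero-point energy first.

A: Zero-point energy brings a barrier of 33.9 kcal/mol in electronic energy with zero-point energy above the reactant at its lowest located minimum at ωB97M-V/def2-TZVP//B3LYP-D3(BJ)/def2-SVP in the gas phase. Going from electronic energy to electronic energy with zero-point energy at B3LYP-D3(BJ)/def2-SVP in the gas phase lowers the barrier, counted from the reactant at its lowest located minimum, by 2.4 kcal/mol.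

B: And enthalpy?

A: Enthalpy gives a barrier of 34.2 kcal/mol in enthalpy above the reactant at its lowest located minimum at ωB97M-V/def2-TZVP//B3LYP-D3(BJ)/def2-SVP in the gas phase.

B: What comes next?

A: With the harmonic treatment the step has a barrier of 33.6 kcal/mol in free energy (harmonic, 1 atm) above the reactant at its lowest located minimum at ωB97M-V/def2-TZVP//B3LYP-D3(BJ)/def2-SVP in the gas phase. Going from electronic energy to free energy (harmonic, 1 atm) at B3LYP-D3(BJ)/def2-SVP in the gas phase lowers the barrier, counted from the reactant at its lowest located minimum, by 2.7 kcal/mol.

B: What about the low modes?

A: Treated after Grimme, they give a barrier of 33.5 kcal/mol in free energy (low modes after Grimme, 1 atm) above the reactant at its lowest located minimum at ωB97M-V/def2-TZVP//B3LYP-D3(BJ)/def2-SVP in the gas phase.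

B: What does the standard state add?

A: A standard state names the pressure or concentration to which a free energy refers, and for dissolved species it is a fixed concentration. With that reference and the low modes after Grimme, the step carries a barrier of 33.5 kcal/mol in free energy (low modes after Grimme, 1 M) above the reactant at its lowest located minimum at ωB97M-V/def2-TZVP//B3LYP-D3(BJ)/def2-SVP in the gas phase.

B: The left side is one molecule, so there are no separated partners to count from. Where does the minimum at the reactant end of the path come in?

A: That minimum is a starting point of its own, and counted from it the step carries a barrier of 36.3 kcal/mol in electronic energy above the minimum at the reactant end of the path at ωB97M-V/def2-TZVP//B3LYP-D3(BJ)/def2-SVP in the gas phase.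

B: Where does the step lead?

A: The step has a -12.8 kcal/mol reaction energy in electronic energy between the minima at the two ends of the path at ωB97M-V/def2-TZVP//B3LYP-D3(BJ)/def2-SVP in the gas phase. It shows a -17.4 kcal/mol reaction energy in electronic energy between the minima at the two ends of the path at B3LYP-D3(BJ)/def2-SVP in the gas phase.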